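As drawn, the reactant `[H]/N=[CH:7]/[C:4](=C)/[N:5]=[N:9]/N` carries three groups on C4: a terminal methylene group, joined by a double bond; the imine carbon C7, which bears one hydrogen and a doubly bonded nitrogen with its own hydrogen; and the nitrogen N5. N5 is doubly bonded to N9, and N9 ends the chain with an amino group. In the product `[H]/N=[CH:7]/[N:5]([N:9]=[NH2+])[C-:4]=C` the imine carbon sits on N5. C7-N5 forms and C4-C7 breaks, so the imine group as a whole moves from a carbon to the neighbouring nitrogen. C4 is left with two neighbours and a formal negative charge, N5-N9 drops to a single bond, and the terminal nitrogen, still holding its two hydrogens, is drawn with a formal positive charge and a double bond to N9.

From these structures the forecaster reasoned that a charge-separated product with nothing around it to steady the charges should lie high above the neutral reactant. It reasoned that the barrier would have to exceed that reaction energy. The forecaster thought that neither the migrating carbon nor the receiving nitrogen would offer any help in the crossing, and it expected the three-centre arrangement of C4, N5 and C7 to add to the cost. For so costly a step the forecaster expected a late transition state, and it pictured C4-C7 as largely cut there while C7-N5 would be only partly made. The forecaster concluded that C4-C7 would change before C7-N5. It pictured an almost detached imine fragment that would swing onto N5 afterwards, so that the path should run in two stages around one saddle point.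

Two conventions are needed to follow the computed path. On the energies, unless something else is named, an energy here is an electronic energy at B3LYP-D3(BJ)/def2-SVP in the gas phase, and a barrier is counted from the minimum at the reactant end of the path. On the bonding, by bond order is meant the Wiberg bond order in the IAO basis, by charge the IAO charge.

The place to begin is the top of the profile, where the migrating carbon is held between its old and its new partner. The calculation finds a barrier in electronic energy above the minimum at the reactant end of the path at B3LYP-D3(BJ)/def2-SVP in the gas phase that comes to 81.7 kcal/mol. A single-point refinement on the same geometry yields a barrier in electronic energy above the minimum at the reactant end of the path at ωB97M-V/def2-TZVP//B3LYP-D3(BJ)/def2-SVP in the gas phase that comes to 87.8 kcal/mol. On the height, then, the blind forecast of 58.0 kcal/mol for the barrier in electronic energy above the minimum at the reactant end of the path at B3LYP-D3(BJ)/def2-SVP in the gas phase came out 23.7 kcal/mol too low.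

Where on the path does this maximum stand? The blind forecast that the transition state would be late does not hold: judged by how far the bond changes have come, the transition state is central.

Beyond the saddle point the thing to watch is how much contact C7 keeps with C4 once it is attached to N5. In the computed path, 50% into the stretch of the path in which the bonds change, the electronic energy at B3LYP-D3(BJ)/def2-SVP in the gas phase stands at 73.4 kcal/mol above the minimum at the reactant end of the path; C7-N5 is 1.48 Å long (bond order 0.87), C4-C7 is 2.08 Å long (0.18). What remains to be looked at is the product end, where the imine group settles on N5 and C4 stands alone with its methylene group. There, 99% into that stretch the energy stands at 61.0 kcal/mol; C7-N5 is 1.44 Å long (bond order 0.95), C4-C7 is 2.34 Å long (0.03).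

The profile as a whole is the next matter. The blind forecast that the path would run in two stages holds: the path runs in two stages through a single transition state, with no minimum between them.

As to the sequence of the two bond changes, the forecast that C4-C7 would change before C7-N5 along the path has the numbers leaning against it: midway through the stretch in which the bonds change they put C7-N5 ahead, though not by enough on every measure for a firm call.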